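Read as drawn, the two reactants are `C[SiH2:1][O:3]/[CH:7]=[CH:9]\[C:5](C)=[O:8]`, the methyl member, and `C[C:5](=[O:8])/[CH:9]=[CH:7]\[O:3][SiH2:1]c1c(F)c(F)c(F)c(F)c1F`, the pentafluorophenyl member. In both, Si1 holds two hydrogens and is bound to O3. O3 sits on C7, C7 is double-bonded to C9, and C9 is joined to C5, which bears a methyl group and the carbonyl oxygen O8. In the step, O8-Si1 forms and O3-Si1 breaks. The one difference between the members is the remaining group on Si1. That group therefore stands directly on the atom that gains one oxygen and loses the other.

The forecaster reasoned that the barrier would depend on how willingly silicon would accept the incoming oxygen. The forecaster argued that a methyl group would leave silicon moderately electrophilic. The forecaster reasoned that the fluorines of the pentafluorophenyl group would pull electrons away and make silicon a stronger Lewis acid. The forecaster expected the pentafluorophenyl member to have the lower barrier. The forecaster also judged how wide the gap between the two members would be.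

The level is ωB97M-V/def2-TZVP//B3LYP-D3(BJ)/def2-SVP in the gas phase and the energies are given in electronic energy, unless something else is named; a barrier is counted from the reactant at its lowest located minimum. On the direction of the effect, the blind forecast that the pentafluorophenyl member would have the lower barrier holds: the barrier in electronic energy above the reactant at its lowest located minimum at ωB97M-V/def2-TZVP//B3LYP-D3(BJ)/def2-SVP in the gas phase for the methyl member, 5.9 kcal/mol, is higher than that for the pentafluorophenyl member, 3.9 kcal/mol. The blind forecast of 4.0 kcal/mol for the gap by which the pentafluorophenyl member would lie below the other, both barriers taken in electronic energy above the reactant at its lowest located minimum at ωB97M-V/def2-TZVP//B3LYP-D3(BJ)/def2-SVP in the gas phase, came out 2.0 kcal/mol too large, which counts as a hit. Stated from one member to the other, the barrier in electronic energy above the reactant at its lowest located minimum at ωB97M-V/def2-TZVP//B3LYP-D3(BJ)/def2-SVP in the gas phase of the methyl member lies 2.0 kcal/mol above that of the pentafluorophenyl member.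

What remains is the transition state of each member. The group stands on Si1. The next bond to ask about is O8-Si1, the bond that forms at that atom. Turning to this bond, O8-Si1 at the transition state of the methyl member, 1.92 Å, is longer than that bond at the transition state of the pentafluorophenyl member, 1.88 Å. Each saddle point can then be read on its own, with O3-Si1 set beside O8-Si1. O8-Si1 at the transition state of the methyl member, 1.92 Å, and O3-Si1, 1.92 Å, are about the same. Then the pentafluorophenyl member: O8-Si1 at the transition state of the pentafluorophenyl member, 1.88 Å, and O3-Si1, 1.89 Å, are about the same.

How far each bond has changed is a matter of bond order, and here the bond orders are of Wiberg's kind, in the IAO basis, at B3LYP-D3(BJ)/def2-SVP. The two members are about the same in the O3-Si1 distance, the share of its change in bond order that O8-Si1 has made and the share of its change in bond order that O3-Si1 has made, all at the transition state. As to where on the path each saddle point stands, the transition state is central in both members.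

Along the same step, C5-C9 rises to a double bond, C7-O3 rises to a double bond, O8-C5 drops to a single bond and C9-C7 drops to a single bond. At the end of the step, the reaction energy in electronic energy between the separate, relaxed molecules of the two sides at ωB97M-V/def2-TZVP//B3LYP-D3(BJ)/def2-SVP in the gas phase for the pentafluorophenyl member, 1.0 kcal/mol, and that for the methyl member, 0.7 kcal/mol, are about the same. The last comparison concerns the barriers once more: the barrier in electronic energy above the reactant at its lowest located minimum at B3LYP-D3(BJ)/def2-SVP in the gas phase for the methyl member, 6.0 kcal/mol, is higher than that for the pentafluorophenyl member, 4.2 kcal/mol.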